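What could the forecaster see? It had the structures, the bonds that change, the level and the medium. It could see no number of the calculation. The reaction as drawn is `C[B:5](C)[C@H:2]1[CH:4]=[CH:9][CH:7]=[C:3]1CC#N>>C[B:5](C)[C@@:3]1(CC#N)[CH:2]=[CH:4][CH:9]=[CH:7]1`. The ring has five carbons. Boron carries two methyl groups and stands on C2, which also bears a hydrogen. The neighbouring ring carbon C3 bears the cyanomethyl group. B5-C2 breaks and B5-C3 forms. C3-C7 and C9-C4 drop to single bonds, while C2-C4 and C7-C9 rise to double bonds. The step drawn here, read from left to right, is a [1,5]-sigmatropic shift of a boryl group around a cyclopentadiene ring.

The forecaster pictured a bridged arrangement with boron bound to both ring carbons at once. It reasoned that the empty orbital on boron would bond to the new carbon with no charge separation, so it expected an easy migration. It also reasoned that the cyanomethyl group would make C3 a slightly poorer partner for boron than an unsubstituted carbon. The product was expected to lie a little above the reactant, and the barrier was expected to sit somewhat above that of the parent ring. The forecaster judged that both boron-carbon distances would be stretched beyond a normal single bond. It expected the transition state to shift slightly toward the less stable product, and mistakenly took this to mean that the forming bond should be marginally the longer one, though such a shift shortens the forming bond. It concluded that the transition state should be central.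

How high is the climb? Barriers are counted from the minimum at the reactant end of the path; unless something else is named they are given in electronic energy, in the gas phase, at ωB97M-V/def2-TZVP//B3LYP-D3(BJ)/def2-SVP. For the height itself, the barrier in electronic energy above the minimum at the reactant end of the path in the gas phase, always with the saddle point and the minima on both sides as optimised at B3LYP-D3(BJ)/def2-SVP, comes to 8.3 kcal/mol at B3LYP-D3(BJ)/def2-SVP, 6.9 kcal/mol at M06-2X/6-311+G(d,p), 8.2 kcal/mol at ωB97X-D/6-311+G(d,p), 8.1 kcal/mol at ωB97X-D/def2-TZVP and 7.4 kcal/mol at ωB97M-V/def2-TZVP. The blind forecast of 12.0 kcal/mol for the barrier in electronic energy above the minimum at the reactant end of the path at ωB97M-V/def2-TZVP//B3LYP-D3(BJ)/def2-SVP in the gas phase lies 4.6 kcal/mol over the calculated value.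

Does the surrounding medium move that height? Going from the gas phase to the SMD (solvation model based on density) continuum model of acetonitrile at B3LYP-D3(BJ)/def2-SVP, in electronic energy, moves the barrier, counted from the reactant at its lowest located minimum, by 0.2 kcal/mol, which counts as about the same. Going from the gas phase to the SMD (solvation model based on density) continuum model of toluene at B3LYP-D3(BJ)/def2-SVP, in electronic energy, moves the barrier, counted from the reactant at its lowest located minimum, by 0.1 kcal/mol, which counts as about the same. The step as a whole carries a 2.8 kcal/mol reaction energy in electronic energy between the minima at the two ends of the path at ωB97M-V/def2-TZVP//B3LYP-D3(BJ)/def2-SVP in the gas phase.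

Is the structure at the top a true saddle point? It has a single imaginary frequency of 274i cm-1. B5-C3 makes up 53% of the stretching of the two forming and breaking bonds in the imaginary mode, and B5-C2 makes up 47% of the stretching of the two forming and breaking bonds in the imaginary mode.

Where does boron stand at that point? The calculation opens with B5-C2 at 1.62 Å at the reactant end of the path. Next comes B5-C2 at 1.80 Å at the transition state. The forecast of 1.95 Å for B5-C2 is 0.15 Å longer than the calculated value and counts as a hit. The optimised structure has B5-C3 at 1.81 Å. The forecast of 2.05 Å for B5-C3 is 0.24 Å longer than the calculated value. The path closes with B5-C3 at 1.63 Å at the product end of the path.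

Lengths alone leave one question open: how far has each bond travelled? Bond orders are Wiberg bond orders in the IAO basis and charges are IAO charges, at B3LYP-D3(BJ)/def2-SVP. Around boron the calculation has a B5-C3 bond order of 0.51 at the transition state and a B5-C2 bond order of 0.52. In the ring it has a C2-C4 bond order of 1.29 and a C7-C9 bond order of 1.46. Beside these stand a C3-C7 bond order of 1.26 and a C9-C4 bond order of 1.43. Set against the two ends of the path, B5-C3 has made 59% of its change in bond order, and B5-C2 has made 45% of its change in bond order. The two forming and breaking bonds have made 52% of their change in bond order on average, and the structure has a synchronicity of 0.87 at the transition state. The blind forecast that the transition state would be central holds: the transition state is central.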